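`C[O:3][C:5](=[O:2])/[C:8](N)=[CH:4]\C`

The bond to be made is C4-O3 and the bond to be broken is C5-O3, in the reaction drawn as `C[O:3][C:5](=[O:2])/[C:8](N)=[CH:4]\C>>C[O:3][C@H:4](C)[C:8](N)=[C:5]=[O:2]`. In this step a carbon-oxygen bond forms, a carbon-oxygen bond breaks, a carbon-carbon single bond becomes a double bond and a carbon-carbon double bond becomes a single bond; the steps of its class, steps that start from one molecule, taken from two public data sets and computed anew, all share this pattern of bonds between the same elements. Of a structure only the changing bonds, and which of them have an atom in common, decide on membership; 10 non-hydrogen atoms is the largest member's size.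

The reactant is the methyl ester of an amino acid with a carbon-carbon double bond, C8-C4, beside the ester carbon C5. C8 bears the amino group and C5, and C4 bears a hydrogen and a methyl group. C5 is the carbonyl carbon, doubly bonded to O2 and singly bonded to O3, and O3 bears the methyl group of the ester. O3 and C4 share no bond in the reactant: the route between them in the drawing runs over three bonds, O3 to C5, C5 to C8 and C8 to C4. In the same step, C8-C4 drops to a single bond and C5-C8 rises to a double bond. The product is an aminoketene, in which C5 is bonded to O2 and C8 by double bonds and bears no other atom, C8 bears the amino group, and C4 is a new stereocentre bearing the methoxy group through O3, a hydrogen, a methyl group and C8.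

Gas phase, electronic energies, barriers from the minimum at the reactant end of the path; the geometries come from B3LYP-D3(BJ)/def2-SVP. This step's barrier reads 71.1 kcal/mol at B3LYP/def2-SVP and 70.5 kcal/mol at B3LYP-D3(BJ)/def2-SVP, a move by -0.6 kcal/mol. Among the 302 steps of its class computed alike the median move is -0.4 kcal/mol; between -1.1 kcal/mol and +0.2 kcal/mol lie eight of ten: this step lies inside that span. A small median move, -0.4 kcal/mol: the allowance is what to mind; for a next step of this class computed alike, add the class's median to its barrier at B3LYP/def2-SVP and allow 0.7 kcal/mol either way for the barrier at B3LYP-D3(BJ)/def2-SVP: eight of ten or more of the counted steps lay inside. If nothing is added, this step's barrier at B3LYP/def2-SVP is 0.6 kcal/mol off the one at B3LYP-D3(BJ)/def2-SVP; with the median added the sum reads 70.7 kcal/mol and misses by 0.2 kcal/mol: within the allowance. This step is itself among the 302 steps counted.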